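The question asks which bonds change in the step `C/[N:8]=[C:1](\C)[O:3][c:5]1ccc(C=O)cc1>>C[N:8]([C:1](C)=[O:3])[c:5]1ccc(C=O)cc1` and how high its barrier is. C5-N8 has to form and C5-O3 has to break, so one new bond appears at the ring carbon C5 and one is lost there. O3-C1 rises to a double bond and C1-N8 drops to a single bond.

Reading the reactant along its chain, a methyl group is bonded to N8, N8 is doubly bonded to C1, C1 carries a second methyl group and is singly bonded to O3, and O3 is joined to the benzene ring through C5. Opposite C5 on that ring stands a formyl group. In the product, N8 holds three single bonds, to its methyl group, to C1 and to C5, and C1 is the carbon of a new carbonyl group with O3 as its oxygen.

The ring, the formyl group and both methyl groups come through unchanged. C1 stays bonded to both O3 and N8 on the two sides of the arrow. The one group that travels is therefore the aryl group, and it travels from O3 to N8, two atoms that share C1 as a neighbour. One molecule goes in and one comes out, with the same atoms on both sides, and neither side carries a formal charge. The reactant is an imidate and the product is an amide, so the arrow trades a carbon-nitrogen double bond for a carbon-oxygen double bond. That settles the bonds, and the height of the barrier is what remains of the question.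

Energies are electronic, at B3LYP-D3(BJ)/def2-SVP; the barrier is counted from the minimum at the reactant end of the path; each number in a solvent rests on single points at the gas-phase geometries and is set against the gas phase; 0.5 kcal/mol or less counts as about the same. The saddle point in question connects the drawn imidate to the drawn amide. The calculation gives the transfer of C5 from O3 to N8 a barrier of 36.2 kcal/mol in the gas phase. In the conductor-like model acetonitrile lowers the barrier by 5.0 kcal/mol and toluene lowers it by 2.6 kcal/mol. In SMD acetonitrile lowers the barrier by 5.2 kcal/mol and toluene lowers it by 2.9 kcal/mol. The conductor-like model and SMD lie within 0.5 kcal/mol of each other in the barrier, for each solvent. The charges are IAO charges. The labelled atoms are the ring carbon C5, the oxygen O3, the methyl-bearing carbon C1 and the nitrogen N8, and the bonds that change at them are C5-N8, which forms, C5-O3, which breaks, O3-C1, which rises to a double bond, and C1-N8, which drops to a single bond. The labelled atoms bear about as much charge, whatever its sign, at the transition state as at the reactant end of the path. In every 100 steps computed alike whose labelled atoms bear about as much charge, signs aside, at the transition state, acetonitrile in the conductor-like model lowers the barrier in 51, raises it in 16 and leaves it about the same in 33: this step belongs to the 51 with the lower barrier; in SMD acetonitrile lowers this step's barrier.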